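The bonds to be made in `Fc1ccc([N:3]=[N+:6]=[N-:7])cc1.C[C:8]#[C:4]C=O>>C[c:8]1[n:7][n:6][n:3](-c2ccc(F)cc2)[c:4]1C=O` are N3-C4 and N7-C8. The step drawn here, read from left to right, is a 1,3-dipolar cycloaddition of an azide to an alkyne. Two molecules stand on the left of the arrow. The first, `[N-:7]=[N+:6]=[N:3]c1ccc(F)cc1`, is an aryl azide: a chain of three nitrogens, N3, N6 and N7, with N3 attached to a benzene ring that carries a fluorine para to it. N6 bears a formal positive charge and the terminal N7 a formal negative one. The second, `C[C:8]#[C:4]C=O`, is an alkyne with an aldehyde at one end; its triple bond runs between C4 and C8, C4 bears the formyl group, and C8 bears the methyl group. One molecule stands on the right, `C[c:8]1[n:7][n:6][n:3](-c2ccc(F)cc2)[c:4]1C=O`, a triazole. Its ring has five members, three nitrogens and two carbons. The new bond N3-C4 joins the aryl-bearing nitrogen to the formyl-bearing carbon, and the new bond N7-C8 joins the terminal nitrogen to the methyl-bearing carbon. In the ring as drawn, the three nitrogens form an unbroken run, closed by the two carbons. The formal charges on N6 and N7 are absent from the product as drawn. No link between two atoms is cut anywhere in the drawing. N6-N7, drawn double in the azide, and C4-C8, drawn triple in the alkyne, both become ring bonds of the triazole. A reaction energy here is the product side's energy less the reactant side's, taken between the separate, relaxed molecules of the two sides; in this class two molecules become one; energies, geometries and harmonic frequencies alike come from B3LYP-D3(BJ)/def2-SVP, gas phase; 298.15 K, every species an ideal gas at 1 atm. This step has an electronic reaction energy of -71.7 kcal/mol; in free energy it stands at -52.7 kcal/mol: a correction of +19.0 kcal/mol. +15.8 kcal/mol is the entropy term by itself: two freely moving molecules have become one, which trades translation and rotation for vibration; beside the entropy term stands +3.2 kcal/mol of zero-point energy and thermal enthalpy. Leaving the class aside and counting all 22,021 computed steps in which two molecules become one, none larger than 28 non-hydrogen atoms, the median correction is +18.1 kcal/mol, four in five from +16.1 kcal/mol to +19.7 kcal/mol; a step of an unknown class can go by this: add 18.1 kcal/mol to its electronic reaction energy, give or take 2.0 kcal/mol. That count is mostly of cycloadditions, though, and a whole class of any kind can lie outside its margin, often at about 15 kcal/mol. The 427 steps counted for this class have their median correction at +18.3 kcal/mol, and four in five of the corrections lie between +16.9 kcal/mol and +19.8 kcal/mol; this step's own correction lies inside that range. Knowing the class sharpens the estimate: add 18.3 kcal/mol to the electronic reaction energy of a further step to reach the one in free energy, margin 1.5 kcal/mol, that range's farthest reach from its median; such a margin covers the correction alone and says nothing of how accurate either reaction energy is. Worked on this step, the rule by the count of molecules gives -53.6 kcal/mol; computed: -52.7 kcal/mol; 0.9 kcal/mol apart, inside the count's margin of 2.0 kcal/mol. Worked with the class's median, -71.7 kcal/mol plus 18.3 kcal/mol comes to -53.4 kcal/mol, 0.7 kcal/mol from the computed -52.7 kcal/mol, inside the class's margin of 1.5 kcal/mol; the nearer estimate is the class's.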